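Bonds to make and break, by atom label, for this step: `COC(=O)[C:7](/[CH:5]=[N:4]/c1ccccc1OC)=[N+:2]=[N-:1]>>COC(=O)[c:7]1[cH:5][n:4](-c2ccccc2OC)[n:1][n:2]1`. The step drawn here, read from left to right, is a ring closure of an alpha-diazoimine to a 1,2,3-triazole. N4-N1 is the one new bond, and it closes the ring. Nothing has to break outright as drawn: each link of the left side has a counterpart on the right, though some of those links carry a different bond multiplicity.

Left side first, an open chain. C7 carries three things: the ester group, the diazo unit through N2, and C5. In the diazo unit N2 has the formal plus charge and N1, the terminal nitrogen, has the formal minus charge, with N2 as its sole partner. C5 bears one hydrogen and is double-bonded to N4. N4 holds the ortho-methoxyphenyl group through an aryl carbon, and it has no hydrogen. The chain runs N1, N2, C7, C5, N4, and the atoms at its two ends are the pair that join.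

Right side now. The product is a neutral triazole, a five-membered ring of three nitrogens and two carbons, and the formal charges of the diazo unit are gone. It has the ester group on C7 and the aryl group on N4. N4 now has three partners: C5, N1 and the aryl carbon. N1 now has two, N2 and N4. In a Kekulé drawing of the ring, C5-C7 rises to a double bond, and N4-C5 and N2-C7 each drop to a single bond.

By reaction energy is meant the difference between the reactant and the product, each at its lowest located minimum; one set of geometries, optimised at B3LYP-D3(BJ)/def2-SVP, serves both levels; electronic energies in the gas phase are used throughout. This step's reaction energy reads -14.6 kcal/mol at B3LYP-D3(BJ)/def2-SVP and -20.3 kcal/mol at ωB97M-V/def2-TZVP, a shift of -5.7 kcal/mol. Among the 92 steps counted for this class, the median shift is -4.5 kcal/mol, with eight of ten between -5.7 kcal/mol and -3.9 kcal/mol; among those counted, this step lies at the lower end of that span. For a further step in this class, the reaction energy at ωB97M-V/def2-TZVP is estimated as the one at B3LYP-D3(BJ)/def2-SVP less 4.5 kcal/mol, give or take 1.2 kcal/mol (how far the span above reaches from its median); it is the shift's spread that the margin measures: how near either level comes to the true value is another matter. For this step the rule yields -14.6 kcal/mol less 4.5 kcal/mol, that is -19.1 kcal/mol; at ωB97M-V/def2-TZVP the calculation gives -20.3 kcal/mol, a gap of 1.2 kcal/mol, inside the margin.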